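The forecaster thought at once of a ring closure joined to a hydrogen shift, with no intermediate on the way. The structures themselves set the frame. In the reactant `C[C@@H:4](N)[CH:6]=[C:3]=O`, C4 bears a methyl group, an amino group and the hydrogen H4, and it is bonded to C6, the outer carbon of the cumulated unit whose middle carbon is C3. In the product `C[C@@:4]1(N)[C:3](=O)[CH2:6]1`, C4, C3 and C6 make up a three-membered ring, C3 keeps its oxygen, and the former H4 sits on C6. Read off the drawings, C4-C3 forms, C6-H4 forms and C4-H4 breaks.

The forecaster reasoned that the open isomer should be the more stable one, so that the step should run strongly uphill. It reasoned that a strongly uphill step should have a transition state resembling the product. The forecaster pictured C4 as turning electron-deficient while H4 leaves, and it thought that the amino lone pair and the methyl group would ease this. The barrier was expected to stay large all the same, since the forecaster judged the hydrogen transfer across a small angle to be geometrically awkward. The making of a small ring should, in the forecaster's view, add to the cost. For the geometry, the forecaster concluded that C4-C3 should stand closer to its product length than to the open-chain separation. It expected C6-H4 to be longer than a normal carbon-hydrogen bond, yet it thought the transfer would be mostly complete.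

The discussion now turns to the computed path, beginning with geometry. At the saddle point the reacting atoms C4, C3, C6 and H4 form a ring of four atoms. For the new carbon-carbon bond, the optimised structure has a C4-C3 distance of 1.56 Å at the transition state, to be set beside a C4-C3 distance of 1.48 Å at the product end of the path. On this length, the blind forecast of 1.90 Å for C4-C3 at the transition state is 0.34 Å longer than the calculated value. The hydrogen is the next thing to locate. The bond that receives it shows a C6-H4 distance of 1.47 Å, against a C6-H4 distance of 1.10 Å at the product end of the path. The blind forecast of 1.40 Å for C6-H4 at the transition state is 0.07 Å shorter than the calculated value and counts as a hit. The bond that gives the hydrogen up goes from a C4-H4 distance of 1.11 Å at the reactant end of the path to a C4-H4 distance of 1.20 Å at the transition state.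

Distances alone leave open how far each bond has changed, and for that question a convention is needed: the bond orders are of Wiberg's kind, in the IAO basis and the charges are IAO charges, at B3LYP-D3(BJ)/def2-SVP. In these terms, C4-C3 stands at 87% of its change in bond order at the transition state, while C6-H4 stands at 31% of its change in bond order. For the breaking bond, C4-H4 stands at 33% of its change in bond order. The hydrogen transfer, which the forecaster thought would be mostly complete, is thus less advanced than forecast. The bond orders carry the contrast between the two forming bonds, as the bond order of C4-C3 at the transition state, 0.81, is larger than that of C6-H4, 0.29. The bond between C6 and C3, drawn double in the reactant and single in the product, shows a C6-C3 bond order of 1.32 at the transition state. Regarding sequence, along the path C4-C3 changes before C6-H4, and along the path C4-H4 lags behind C4-C3. The path runs in one stage, and the analysis assigns a synchronicity of 0.63 at the transition state. As an overall figure, the three forming and breaking bonds have made 50% of their change in bond order on average at the transition state. Concerning the place of the saddle point on the path, the blind forecast that the transition state would be late does not hold: this is a central transition state.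

The charges on the migrating hydrogen can be read in the same scheme. The calculation puts 0.13 e on H4 at the reactant end of the path and 0.21 e on H4 at the transition state.

What remains is the energy, and its convention comes before any value: energies are given in electronic energy at ωB97M-V/def2-TZVP//B3LYP-D3(BJ)/def2-SVP in the gas phase, unless something else is named, and a barrier is counted from the minimum at the reactant end of the path. Between the two isomers the calculation finds a reaction energy of 17.9 kcal/mol in electronic energy between the minima at the two ends of the path at ωB97M-V/def2-TZVP//B3LYP-D3(BJ)/def2-SVP in the gas phase. The climb to the saddle point comes out as a 69.7 kcal/mol barrier in electronic energy above the minimum at the reactant end of the path at ωB97M-V/def2-TZVP//B3LYP-D3(BJ)/def2-SVP in the gas phase. Here the blind forecast of 57.0 kcal/mol for the barrier in electronic energy above the minimum at the reactant end of the path at ωB97M-V/def2-TZVP//B3LYP-D3(BJ)/def2-SVP in the gas phase lies 12.7 kcal/mol under the calculated value.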